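The reactant `C1=NC[CH2:5][CH2:6][O:4]1` is a six-membered ring. In it the oxygen O4 is bonded on one side to the carbon of a carbon-nitrogen double bond and on the other side to the methylene carbon C6. C6 carries H6 and is joined to a second methylene carbon, C5, which leads through one further methylene group to the ring nitrogen. The product `[CH-:6]=[O+:4]/C=N\C[CH3:5]` is an open chain. C5-C6 breaks, so the ring opens. C6-H6 breaks and C5-H6 forms, so that C5 ends as the methyl carbon of an ethyl group on nitrogen. C6 stays on O4 with one hydrogen, and it is drawn with a negative formal charge next to a positive one on O4. The reacting atoms C5, C6 and H6 form a ring of three atoms at the transition state.

The forecaster reasoned that this step is the reverse of a carbene inserting into a carbon-hydrogen bond. The forecaster argued that such insertions cost very little and release much energy. The forward step should therefore be strongly uphill, and its barrier should lie only slightly above the product. The forecaster concluded that the transition state would look like the carbene product and would thus be late. It reasoned that in an insertion the hydrogen moves ahead of carbon-carbon bond formation. In reverse, the carbon-carbon bond was expected to stretch and break, with H6 expected to cross to C5 only afterwards. The path would then run in two distinguishable stages through one transition state.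

Two conventions come before the path is followed: energies are given in electronic energy at B3LYP-D3(BJ)/def2-SVP in the gas phase, unless something else is named, and a barrier is counted from the minimum at the reactant end of the path. Likewise, bond orders are Wiberg bond orders in the IAO basis and charges are IAO charges.

Where do the three reacting atoms stand near the start of the stretch? The calculation gives a point there: at 6% of the stretch of the path in which the bonds change the electronic energy at B3LYP-D3(BJ)/def2-SVP in the gas phase is 58.8 kcal/mol above the minimum at the reactant end of the path, with C5-H6 at 2.04 Å (bond order 0.01), C6-H6 at 1.09 Å (0.93), C5-C6 at 2.09 Å (0.85).

How high is the top of the path? The calculation gives a 92.1 kcal/mol barrier in electronic energy above the minimum at the reactant end of the path at B3LYP-D3(BJ)/def2-SVP in the gas phase. On the same geometries it gives a 94.5 kcal/mol barrier in electronic energy above the minimum at the reactant end of the path at ωB97M-V/def2-TZVP//B3LYP-D3(BJ)/def2-SVP in the gas phase. On the height, the blind forecast of 78.0 kcal/mol for the barrier in electronic energy above the minimum at the reactant end of the path at B3LYP-D3(BJ)/def2-SVP in the gas phase came out 14.1 kcal/mol too low.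

Where along the stretch does this top lie? According to the calculation, the transition state comes at 42% of the stretch of the path in which the bonds change. On its position, the blind forecast that the transition state would be late does not hold: judged by how far the bond changes have come, the transition state is central.

Beyond the top, the thing to look at is the place of H6 between the two carbons and the distance from C5 to C6. The calculation shows that at 76% of the stretch of the path in which the bonds change the electronic energy at B3LYP-D3(BJ)/def2-SVP in the gas phase is 87.5 kcal/mol above the minimum at the reactant end of the path, with C5-H6 at 1.13 Å (bond order 0.80), C6-H6 at 1.67 Å (0.15), C5-C6 at 2.53 Å (0.15).

Does one bond change ahead of the other? On the sequence, the blind forecast that C5-C6 would change before C5-H6 along the path has the numbers leaning for it: they put C5-C6 ahead near the start of the stretch, though not by enough on every measure for a firm call. On the form of the path, the forecast that the path would run in two stages does not hold: the path runs in one stage.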